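`O=[C:4]1[O:2][C@@H:10]2[CH:8]=[CH:6][C@@:7]1(Cl)[CH:11]=[C:9]2Br>>O=[C:4]=[O:2].Cl[c:7]1[cH:6][cH:8][cH:10][c:9](Br)[cH:11]1`

`C[Si](C)(C)[C@:7]12[CH:6]=[CH:8][C@H:10]([O:2][C:4]1=O)[C:9](Br)=[CH:11]2>>C[Si](C)(C)[c:7]1[cH:6][cH:8][cH:10][c:9](Br)[cH:11]1.O=[C:4]=[O:2]`

The two reactions shown share their class: either one, taken from left to right as drawn, is a retro-Diels-Alder loss of carbon dioxide from the bicyclic adduct of a 2-pyrone and an alkyne.

Note to self, what the two share: each left-hand side is one bridged bicycle, with bridgeheads C7 and C10 linked through three two-atom bridges (C4 and O2, C6 and C8, C11 and C9), and C9 carries the bromine. Each right-hand side is two molecules: carbon dioxide, built from C4, O2 and the carbonyl oxygen, and a benzene ring made of C7, C6, C8, C10, C9 and C11. The bond changes are the same for both members. C7-C4 and C10-O2 break, and nothing on the right-hand side joins those atoms. O2-C4 rises to a double bond. C7-C6, C7-C11, C8-C10 and C10-C9, drawn single on the left-hand side, and C6-C8 and C11-C9, drawn double there, are all bonds of the benzene ring on the right-hand side. The one changed group sits on C7: chlorine in the chloro member, a trimethylsilyl group, attached through silicon, in the trimethylsilyl member. On the left-hand side it sits directly on an atom whose bond breaks, the bridgehead end of C7-C4. On the right-hand side C7 carries it as a ring carbon, with C11 between it and C9.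

Only the level changes; the reaction energies stay electronic and in the gas phase; reactants and products keep the structures optimised at B3LYP-D3(BJ)/def2-SVP, at whichever level their energy is computed; reaction energies are ranked with their signs, the more negative being the lower, and not ranked at 1.0 kcal/mol or less apart; either member's reaction energy is a difference between the separate, relaxed molecules of the two sides: right-hand side less left-hand side.

Taken at B3LYP-D3(BJ)/def2-SVP, the reaction energy is -53.6 kcal/mol in the chloro member's case and -47.9 kcal/mol in the trimethylsilyl member's; the chloro member's reaction energy is the lower of the two, by 5.7 kcal/mol.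

The chloro member's reaction energy at B3LYP-D3(BJ)/def2-TZVP amounts to -59.0 kcal/mol, the trimethylsilyl member's to -54.3 kcal/mol: a difference of 4.7 kcal/mol, and the chloro member lies lower.

On paper, the trimethylsilyl member's reaction forwards and the chloro member's backwards add up to an exchange, whose energy is the trimethylsilyl member's reaction energy less the chloro member's.

Putting B3LYP-D3(BJ)/def2-TZVP in place of B3LYP-D3(BJ)/def2-SVP shifts the chloro member's reaction energy by -5.4 kcal/mol and the trimethylsilyl member's by -6.4 kcal/mol; the difference between the two changes by 1.0 kcal/mol, from +5.7 kcal/mol to +4.7 kcal/mol.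

For 326 pairs from 245 reactions of the class, 0.3 kcal/mol is the median size of a difference's change, 5.4 kcal/mol that of a reaction energy's shift; in eight pairs out of ten the change is 0.5 kcal/mol or less; 247 pairs can be ranked at B3LYP-D3(BJ)/def2-SVP, and at B3LYP-D3(BJ)/def2-TZVP the ranking is unchanged in 228, reversed in none and lost, as too close, in 19; that count includes this pair.

Looking ahead to the next pair of this class, take the difference at B3LYP-D3(BJ)/def2-TZVP to be its value at B3LYP-D3(BJ)/def2-SVP: within 0.5 kcal/mol of that value eight times out of ten; the ranking is kept in 228 of 247 ranked pairs; single reaction energies are shifted at least twice as much, 5.4 kcal/mol against 0.3 kcal/mol in the median; the accuracy of either level is not what these counts test.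

For this pair the rule is off by 1.0 kcal/mol, a miss outside the 0.5 kcal/mol that covers eight pairs in ten; and the chloro member keeps the lower reaction energy from B3LYP-D3(BJ)/def2-SVP to B3LYP-D3(BJ)/def2-TZVP.

How often such an estimate holds was counted on some computed cases of the class; for further cases it may hold less often.

On the same geometries the more reliable ωB97M-V/def2-TZVP gives reaction energies of -49.4 kcal/mol for the chloro member and -44.5 kcal/mol for the trimethylsilyl member.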